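The forecaster could see the structures of the step and the bonds that change; it could see no number from the calculation. The step as drawn is `[c:1]1(Cl)[cH:8][c:6](OCC)c(-n2cccc2)cc1C(=O)NC(=O)Nc1nc2ccc(cc2s1)CN1CCN(C)CC1.[C:2](F)(F)F>>[C@@H:8]1([C:2](F)(F)F)[C:1](=C(C=C(n2cccc2)[C:6]1OCC)C(NC(=O)Nc1nc2c(s1)cc(CN1CCN(C)CC1)cc2)=O)Cl`.

The step is an attack of a small carbon radical at a carbon of a six-membered aromatic ring.

Which bonds are involved? The one new bond is C8-C2, between a ring carbon and the carbon of the trifluoromethyl radical. In the product, C8 has four neighbours: C6, C1, C2 and its hydrogen. C6 bears the ethoxy group and C1 bears the chlorine. The ring bonds C6-C8 and C8-C1 are the two to watch beside the new bond.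

How high should the barrier be? The forecaster judged the trifluoromethyl radical to be strongly electrophilic and highly reactive, so it expected an easy addition. It reasoned that the ethoxy oxygen would donate electron density into C8 and would stabilise the radical developing at C6. The forecaster expected a penalty from the two groups flanking C8, but it expected polar donation from the ring to offset it. It thought that weak attraction between the partners would also help at the saddle point. The forecaster concluded with a single figure for the barrier.

How long should the new bond be at the saddle point? The forecaster expected a strong new carbon-carbon bond to make the step clearly exothermic. It inferred an early transition state from this. That should leave the forming bond long, well beyond its final length.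

Now for the calculation. For all that follows, the zero is the isolated molecules, with gas-phase electronic energy. Both energies and geometries were taken from a neural network potential, OrbMol v2.

So how large is the barrier? The addition has a barrier that comes to 3.2 kcal/mol, and the blind forecast of 2.5 kcal/mol for the barrier lay 0.7 kcal/mol too low. The step as a whole comes with a reaction energy of -20.9 kcal/mol between the isolated, relaxed molecules of both sides. The path was followed from one starting conformer.

What do the two ring bonds at C8 look like? The ring shows C6-C8 at 1.39 Å at the path's start and C8-C1 measuring 1.39 Å at the start of the path. Next come C6-C8 measuring 1.42 Å at the transition state and C8-C1 measuring 1.41 Å in the transition structure. Then come C6-C8 measuring 1.51 Å at the path's end and C8-C1 measuring 1.50 Å at the product end of the path.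

That leaves the new bond, with a C8-C2 separation of 1.54 Å at the product end of the path. At issue is C8-C2 measuring 2.20 Å in the transition structure, and the guess of 2.32 Å for C8-C2 lay 0.12 Å too long. The potential mimics ωB97M-V/def2-TZVPD. The energy of the separated reactants was raised by four tenths of a kcal/mol, to agree with DFT on related steps.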